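The bonds to be made and broken carry their atom labels in the reaction as drawn: `C[Se@@:8](=[O:6])[CH2:5][CH2:7]CCl>>C[Se:8][OH:6].ClC[CH:7]=[CH2:5]`. As drawn, from left to right, this step is a selenoxide syn elimination. H7-O6 is the one new bond, and it places on oxygen O6 the hydrogen that C7 holds on the left. H7-C7 breaks and C5-Se8 breaks, two bonds lost from the one reactant. C7-C5 rises to a double bond on the product side. The left side is a single molecule, `C[Se@@:8](=[O:6])[CH2:5][CH2:7]CCl`, a selenoxide in which a chain of three carbons runs out from selenium Se8 and ends in chlorine. The right side holds two molecules. `C[Se:8][OH:6]` is a selenenic acid, with the former H7 on O6. `[CH2:5]=[CH:7]CCl` is allyl chloride, with C5 as its methylene end. At the reacting carbons, C7 bears a chloromethyl group next to H7. Selenium is drawn as a stereocentre in the reactant and as none in the acid, and its link to oxygen is drawn double on the left and single on the right. The level is B3LYP-D3(BJ)/def2-SVP in the gas phase, for geometries and harmonic frequencies too; throughout this class one molecule becomes two; for both reaction energies the reactant side's energy is taken off the product side's: a difference between the separate, relaxed molecules of the two sides; 298.15 K, every species an ideal gas at 1 atm. In electronic energy the reaction energy is 5.1 kcal/mol, in free energy -9.7 kcal/mol: this step's correction comes to -14.8 kcal/mol. By itself the entropy term is -12.9 kcal/mol: each of the two products has translation and rotation of its own, where the one reactant had a single share; the remaining -1.9 kcal/mol of the correction comes from zero-point energy and thermal enthalpy. Across all classes, over 8,144 computed steps in which one molecule becomes two (none larger than 24 non-hydrogen atoms), -15.1 kcal/mol is the median correction, and from -17.1 kcal/mol to -13.3 kcal/mol lie four in five; for a step whose class is not counted, that gives: electronic reaction energy less 15.1 kcal/mol, margin 2.0 kcal/mol. The margin is too narrow for some kinds of splitting, though, which take off about 18 kcal/mol. Narrowed to this class (106 counted steps) the median correction is -15.1 kcal/mol and four in five fall between -16.4 kcal/mol and -14.1 kcal/mol; the step told here stands inside that range. On a further step of the class the estimate of the reaction energy in free energy is its electronic reaction energy less 15.1 kcal/mol, give or take 1.3 kcal/mol, that range's farthest reach from its median; such a margin covers the correction alone and says nothing of how accurate either reaction energy is. On this step, by the count of molecules alone, 5.1 kcal/mol less 15.1 kcal/mol gives -10.0 kcal/mol, 0.3 kcal/mol from the computed -9.7 kcal/mol: inside the count's margin of 2.0 kcal/mol. With the class known, 5.1 kcal/mol less 15.1 kcal/mol comes to -10.0 kcal/mol, which leaves 0.3 kcal/mol to the computed -9.7 kcal/mol, inside the class's margin of 1.3 kcal/mol; the two estimates are equally close.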